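On the reacting atoms of `CO[C:2]([O:9][CH2:6][C:1](C1CC1)=[CH2:7])=[S:5]>>CO[C:2](=[O:9])[S:5][CH2:7][C:1](C1CC1)=[CH2:6]` sit a methoxy group, on C2, and a cyclopropyl group, on C1. The step drawn here, read from left to right, is a [3,3] rearrangement of an O-allylic thiono compound to the S-allylic thiolo compound, drawn as one step.

What is the reactant? Its C2 is a thiocarbonyl carbon, with a double bond to S5 and a single bond to O9. O9 carries the methylene carbon C6, which is joined to C1. C1 has a double bond to the methylene end C7.

What is the product? Its C2 is a carbonyl carbon, with a double bond to O9 and a single bond to S5. S5 carries the methylene carbon C7, which is joined to C1, and C6 is the methylene end of the double bond at C1.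

Which bonds change? S5-C7 forms and O9-C6 breaks. C2-O9 rises to a double bond, and S5-C2 drops to a single bond. C6-C1 rises to a double bond, and C1-C7 drops to a single bond.

What shape do the reacting atoms take at the saddle point? They form a ring of six atoms, a chair.

A solvent model enters by single points alone, on the geometries optimised in the gas phase; the level is B3LYP-D3(BJ)/def2-SVP throughout, and the kind of energy is electronic; as its zero a barrier has the reactant at its lowest located minimum. In the gas phase this step's barrier is 26.2 kcal/mol; in a conductor-like polarizable continuum model of toluene it is 25.0 kcal/mol, and the shift is -1.2 kcal/mol. In the class as counted, 367 steps, the barrier shifts by a median of -0.9 kcal/mol, in eight of ten steps by -1.3 kcal/mol to -0.3 kcal/mol; this step, itself counted, lies within that span. When a further step of the class is taken up, the barrier in the gas phase less 0.9 kcal/mol serves as the estimate of the one in the conductor-like model of toluene; that estimate has a margin of 0.6 kcal/mol (so far does the span reach from its median); such a margin leaves the continuum model's own error aside; at 0.6 kcal/mol the margin is over half of the median's 0.9 kcal/mol: the rule says which way the barrier shifts rather than how far. This step's barrier by the rule is 26.2 kcal/mol less 0.9 kcal/mol, which is 25.3 kcal/mol; the barrier computed in the conductor-like model of toluene is 25.0 kcal/mol, a distance of 0.3 kcal/mol, inside the margin; the barrier in the gas phase, left as it is, lies 1.2 kcal/mol from the value computed in the conductor-like model of toluene.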